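`CC[CH:4]=[N+:9]=[N-:1].C[C:5]#[C:7]CC#N`

The question is this: when the group on C7 of the alkyne is varied across four members of one cycloaddition with a diazo compound, how high is the barrier in each member, and which other quantities change from member to member along with it?

The ring in which the bonds change has five atoms, and the reaction of the cyanomethyl member shows them by their labels: `CC[CH:4]=[N+:9]=[N-:1].C[C:5]#[C:7]CC#N>>CC[C@H:4]1[N:9]=[N:1][C:7](CC#N)=[C:5]1C`. Read around the ring, the atoms are C4, N9, N1, C7 and C5, and then C4 again. In the diazo compound `CC[CH:4]=[N+:9]=[N-:1]`, C4 is the carbon end of the chain, N9 is the central nitrogen with the formal positive charge, and N1 is the terminal nitrogen with the formal negative charge. In the alkyne, C5 bears a methyl group and C7 bears the group that varies.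

Two bonds form: C4-C5 and N1-C7. C4-N9 drops to a single bond, and the triple bond C5-C7 becomes a double bond of the new ring. The product `CC[C@H:4]1[N:9]=[N:1][C:7](CC#N)=[C:5]1C` has its double bonds between N9 and N1 and between C5 and C7. Nothing leaves: every atom of both partners stands in the product. In the drawn product, C4 keeps its hydrogen and the ethyl chain, C5 keeps the methyl group, and C7 keeps the varied group, right beside the ring nitrogen N1.

All four members share this diazo compound, this ring, the methyl group on C5 and this pairing of atoms, with C4 joined to C5 and N1 joined to C7. What differs sits directly on a reacting atom, C7. In the cyanomethyl member, `C[C:5]#[C:7]CC#N`, a methylene carbon on C7 carries the cyano group. In the oxazol-2-yl member, `C[C:5]#[C:7]c1ncco1`, C7 is bonded to a carbon of a five-membered ring, and that carbon stands between the ring oxygen and the ring nitrogen. In the difluoromethyl member, `C[C:5]#[C:7]C(F)F`, the carbon on C7 carries two fluorine atoms and one hydrogen. In the 2-furyl member, `C[C:5]#[C:7]c1ccco1`, C7 is again bonded to a carbon of a five-membered ring, and here that carbon stands between the ring oxygen and another ring carbon.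

As drawn, the members therefore fall into two pairs. The cyanomethyl and difluoromethyl groups join C7 through a saturated carbon, and the oxazol-2-yl and 2-furyl groups join it through a ring carbon. The size of the ring at the transition state divides nobody, as it has five atoms in every member.

How high is the climb in each member? Unless the sentence names something else, read every energy as electronic energy at ωB97M-V/def2-TZVP on geometries from B3LYP-D3(BJ)/def2-SVP in the gas phase and every barrier as measured from the complex of the two partners. The calculation puts a barrier for the cyanomethyl member of 18.2 kcal/mol in electronic energy above the complex of the two partners at ωB97M-V/def2-TZVP//B3LYP-D3(BJ)/def2-SVP in the gas phase. Two of the other groups stand side by side here: the barrier in electronic energy above the complex of the two partners at ωB97M-V/def2-TZVP//B3LYP-D3(BJ)/def2-SVP in the gas phase for the oxazol-2-yl member, 19.2 kcal/mol, is higher than that for the difluoromethyl member, 17.5 kcal/mol. Alongside these comes a barrier for the 2-furyl member of 19.0 kcal/mol in electronic energy above the complex of the two partners at ωB97M-V/def2-TZVP//B3LYP-D3(BJ)/def2-SVP in the gas phase. Over the four alkynes, the barriers span a range of 1.7 kcal/mol between the lowest and the highest value of the barrier in electronic energy above the complex of the two partners at ωB97M-V/def2-TZVP//B3LYP-D3(BJ)/def2-SVP in the gas phase in the series.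

Does the reaction energy change from member to member along with the barrier? Each product is the same kind of ring, and the drawn products differ in the group on C7 alone. In rising order of the reaction energy in electronic energy between the minima at the two ends of the path at ωB97M-V/def2-TZVP//B3LYP-D3(BJ)/def2-SVP in the gas phase: the cyanomethyl member, -56.3 kcal/mol, and the difluoromethyl member, -56.0 kcal/mol, and the oxazol-2-yl member, -55.8 kcal/mol, about the same; the 2-furyl member, -54.0 kcal/mol.

Now the transition state itself. By bond order is meant the Wiberg bond order in the IAO basis, by charge the IAO charge, at B3LYP-D3(BJ)/def2-SVP. How far have the two forming bonds come in each member? The transition state is early in all four members. In numbers, the two forming bonds have made 25% of their change in bond order on average at the transition state of the cyanomethyl member, and the two forming bonds have made 25% of their change in bond order on average at the transition state of the oxazol-2-yl member. Likewise, the two forming bonds have made 25% of their change in bond order on average at the transition state of the difluoromethyl member, and the two forming bonds have made 24% of their change in bond order on average at the transition state of the 2-furyl member.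

How evenly do the two forming bonds change? In rising order of the synchronicity at the transition state: the oxazol-2-yl member, 0.73; the 2-furyl member, 0.81, and the difluoromethyl member, 0.83, and the cyanomethyl member, 0.86, about the same.

The last quantity to ask about is charge, one atom at a time. C5 bears the methyl group in every member and is bonded to C7, the carbon with the varied group. In rising order of the charge on C5 at the transition state: the 2-furyl member, -0.06 e, and the cyanomethyl member, -0.06 e, about the same; the difluoromethyl member, -0.03 e, and the oxazol-2-yl member, -0.03 e, about the same. What charge does the carbon with the varied group itself carry? The calculation has C7 with a charge of -0.10 e at the transition state of the cyanomethyl member and C7 with a charge of -0.11 e at the transition state of the oxazol-2-yl member. It also has C7 with a charge of -0.14 e at the transition state of the difluoromethyl member and C7 with a charge of -0.12 e at the transition state of the 2-furyl member. Opposite that carbon, in the same new bond, stands the terminal nitrogen of the diazo unit. Its charge comes out as N1 with a charge of -0.12 e at the transition state of the cyanomethyl member and N1 with a charge of -0.08 e at the transition state of the oxazol-2-yl member, and then as N1 with a charge of -0.10 e at the transition state of the difluoromethyl member and N1 with a charge of -0.08 e at the transition state of the 2-furyl member.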